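Let us put the two molecules on the board and look at what sits where. The first is `C/[N+:3]([O-:6])=[CH:5]/c1ccc(Cl)cc1`. Its carbon-nitrogen-oxygen unit carries a methyl group on N3, a formal positive charge on N3 and a formal negative charge on O6, while C5 bears a hydrogen and an aryl group that carries a chlorine. The second is `FC(F)(F)C[C:1]#[CH:4]`, with a triple bond between C1 and C4. C4 is the terminal carbon and carries a hydrogen, and C1 carries the trifluoroethyl group, whose methylene stands between the triple bond and the trifluoromethyl group.

C5 and O6 must each find one end of that triple bond, and there are two ways to pair them. The substituted carbon at carbon path is `C/[N+:3]([O-:6])=[CH:5]/c1ccc(Cl)cc1.FC(F)(F)C[C:1]#[CH:4]>>C[N:3]1[O:6][CH:4]=[C:1](CC(F)(F)F)[C@@H:5]1c1ccc(Cl)cc1`: C5-C1 forms and O6-C4 forms. The substituted carbon at oxygen path is `C/[N+:3]([O-:6])=[CH:5]/c1ccc(Cl)cc1.FC(F)(F)C[C:1]#[CH:4]>>C[N:3]1[O:6][C:1](CC(F)(F)F)=[CH:4][C@H:5]1c1ccc(Cl)cc1`: C5-C4 forms and O6-C1 forms. Each way closes a five-membered ring, C5-N3 drops to a single bond, and the triple bond becomes a double bond. In the first product the aryl group and the trifluoroethyl group stand on neighbouring ring carbons. In the second, C4 with its hydrogen lies between them.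

The forecaster reasoned that the trifluoromethyl group would act mainly by induction from behind its methylene. It thought that this pull would polarize the triple bond only weakly. The forecaster expected the two groups to meet on adjacent carbons when C5 bonds to C1, and that meeting should raise the barrier of that path. It reasoned that C4 would carry the slightly larger orbital coefficient of the alkyne, and that this should favour bonding C5 to C4. The forecaster judged that both effects would point the same way, and that neither would be large. The forecaster expected that the substituted carbon at oxygen path would have the lower barrier.

The level is ωB97M-V/def2-TZVP//B3LYP-D3(BJ)/def2-SVP in the gas phase, the energies are given in electronic energy and a barrier is counted from the separated molecules, unless something else is named. The blind forecast that the substituted carbon at oxygen path would have the lower barrier does not hold: the barrier in electronic energy above the separated molecules at ωB97M-V/def2-TZVP//B3LYP-D3(BJ)/def2-SVP in the gas phase on the substituted carbon at oxygen path, 13.5 kcal/mol, and that on the substituted carbon at carbon path, 13.9 kcal/mol, are about the same.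

What do the two saddle points look like? In both paths the reacting atoms form a ring of five atoms there. Before we read the structures, one convention goes on the board: the bond orders are of Wiberg's kind, in the IAO basis and the charges are IAO charges, at B3LYP-D3(BJ)/def2-SVP. The optimised structure of the first path has 2.28 Å for C5-C1 and 1.99 Å for O6-C4 at the transition state of the substituted carbon at carbon path. At the transition state of the substituted carbon at carbon path, O6-C4 and C5-C1 are about equally far along. The second path comes with 2.18 Å for C5-C4 and 2.08 Å for O6-C1 at the transition state of the substituted carbon at oxygen path. For where both saddle points stand on their paths, the transition state is early in both paths.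

Now the charges on C5 and O6, the two atoms that reach for the triple bond. The charge on C5 at the transition state of the substituted carbon at oxygen path, -0.02 e, and that at the transition state of the substituted carbon at carbon path, -0.04 e, are about the same. At the oxygen, the charge on O6 at the transition state of the substituted carbon at carbon path, -0.41 e, is more positive than that at the transition state of the substituted carbon at oxygen path, -0.44 e. Next we put the two ends of the former triple bond beside each other. One saddle point has C4 with a charge of -0.26 e at the transition state of the substituted carbon at oxygen path and C1 with a charge of 0.02 e. The other has C1 with a charge of -0.12 e at the transition state of the substituted carbon at carbon path and C4 with a charge of -0.13 e.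

How do the two heights stand once we set them side by side? The barrier in electronic energy above the separated molecules at ωB97M-V/def2-TZVP//B3LYP-D3(BJ)/def2-SVP in the gas phase of the substituted carbon at carbon path and that of the substituted carbon at oxygen path lie 0.4 kcal/mol apart, which counts as about the same. The substituted carbon at oxygen path and the substituted carbon at carbon path lie too close to name a winner. We can also ask about the two five-membered rings as products: the reaction energy in electronic energy between the separate, relaxed molecules of the two sides at ωB97M-V/def2-TZVP//B3LYP-D3(BJ)/def2-SVP in the gas phase on the substituted carbon at oxygen path, -48.1 kcal/mol, and that on the substituted carbon at carbon path, -48.8 kcal/mol, are about the same. One final pair of barriers belongs on the board, from the method that supplied the geometries: the barrier in electronic energy above the separated molecules at B3LYP-D3(BJ)/def2-SVP in the gas phase on the substituted carbon at oxygen path, 9.7 kcal/mol, is higher than that on the substituted carbon at carbon path, 8.5 kcal/mol.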